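`C[c:7]1[n:6][cH:3][cH:5][n:10][n:9]1.CC(C)[C:8](C)=[CH2:11]>>CC(C)[C@:8]1(C)[C@H:5]2[CH:3]=[N:6][C@:7](C)([N:9]=[N:10]2)[CH2:11]1`

`C[c:7]1[n:6][cH:3][cH:5][n:10][n:9]1.C[C:8](C)=[CH2:11]>>C[C@:7]12[N:6]=[CH:3][C@H:5]([N:10]=[N:9]1)[C:8](C)(C)[CH2:11]2`

The pair shown is made of two reactions of a single class: each time, from left to right as drawn, a Diels-Alder reaction of an azine with an alkene or allene.

Both reactions have the same ring on the left-hand side: a six-membered ring running C7, N6, C3, C5, N10, N9, with a methyl group on C7. Beside it stands an alkene, in which C8 is double-bonded to the methylene carbon C11 and carries a methyl group. The right-hand side of each reaction is one bicyclic molecule, in which three bridges join C5 and C7: one through C3 and N6, one through N10 and N9, one through C8 and C11. Two bonds are there that the left-hand side does not have: C7-C11 forms and C5-C8 forms. No pair of bonded atoms comes apart. C11-C8 drops to a single bond. In the old ring, C7-N9, N10-C5, C7-N6 and C3-C5 drop to single bonds, while N9-N10 and N6-C3 rise to double bonds. The one group changed is the second group on C8: isopropyl in the isopropyl member, methyl in the methyl member. On the left-hand side it sits directly on C8, an atom whose bonds change; on the right-hand side it sits on that same atom, now bonded to C5 and C11.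

One definition serves both members: right-hand side less left-hand side, taken between the separate, relaxed molecules of the two sides; at neither level is a structure relaxed again: reactants and products stand as optimised at B3LYP-D3(BJ)/def2-SVP; lower means further towards the negative; at 1.0 kcal/mol or less apart, two reaction energies are too close to call; neither the kind of energy nor the medium changes: each number is an electronic reaction energy in the gas phase.

The isopropyl member has a reaction energy of 0.0 kcal/mol at B3LYP/def2-SVP, the methyl member one of -2.1 kcal/mol; the difference comes to 2.1 kcal/mol, and the lower value belongs to the methyl member.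

The isopropyl member's reaction energy at B3LYP-D3(BJ)/def2-SVP amounts to -11.9 kcal/mol, the methyl member's to -12.5 kcal/mol; neither is named as the lower, since 0.6 kcal/mol is too close to call.

The methyl member's reaction energy less the isopropyl member's equals the energy of an exchange on paper, in which the methyl member's reaction runs forwards and the isopropyl member's backwards.

Between B3LYP/def2-SVP and B3LYP-D3(BJ)/def2-SVP the shifts in reaction energy are -11.9 kcal/mol for the isopropyl member, -10.4 kcal/mol for the methyl member; the difference between the two changes by 1.5 kcal/mol, from -2.1 kcal/mol to -0.6 kcal/mol.

For this class the count runs over 319 pairs, which draw on 277 reactions: a reaction energy shifts by 10.3 kcal/mol in the median, a difference by 1.0 kcal/mol (sizes only); eight in ten differences change by 2.0 kcal/mol at most; 261 pairs can be ranked at B3LYP/def2-SVP, and at B3LYP-D3(BJ)/def2-SVP the ranking is unchanged in 209, reversed in 1 and lost, as too close, in 51; this pair was itself counted for the class.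

Given a further pair from this class, carry the difference at B3LYP/def2-SVP over unchanged; eight times out of ten the difference at B3LYP-D3(BJ)/def2-SVP lies within 2.0 kcal/mol of that; of the 261 ranked pairs the ranking survives in 209; for a single reaction energy the median shift is 10.3 kcal/mol: at least twice a difference's 1.0 kcal/mol; the 2.0 kcal/mol reflects how the differences scatter, not how accurate either level is.

In this pair the difference changes by 1.5 kcal/mol, within the rule's 2.0 kcal/mol; and a ranking is possible at B3LYP/def2-SVP (the methyl member lower) but not at B3LYP-D3(BJ)/def2-SVP.

How often such an estimate holds was counted on some computed cases of the class; for further cases it may hold less often.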